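Before any number is trusted, the structures have to be read. The furan `N#C[c:7]1[cH:4][cH:8]o[cH:2]1` carries a cyano group on C7, a ring carbon flanked by C2 and C4; C2 and C8 are the two carbons bonded to the ring oxygen. The alkene `C/[CH:6]=[CH:5]/[N+](=O)[O-]` has a methyl group on C6 and a nitro group on C5. In the product `C[C@@H:6]1[C@H:2]2O[C@H:8]([CH:4]=[C:7]2C#N)[C@H:5]1[N+](=O)[O-]` two bonds are new. C8-C5 forms, which joins the nitro-bearing carbon to the furan carbon remote from the cyano group. C2-C6 forms, which joins the methyl-bearing carbon to the furan carbon next to C7. Within the former furan, C4-C7 rises to a double bond, while C8-C4 drops to a single bond and C7-C2 drops to a single bond. In the former alkene, C5-C6 drops to a single bond. The oxygen ends as a bridge between C2 and C8. At the saddle point the reacting atoms form a ring of six atoms, and its shape is exo.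

What must be settled before an energy means anything? As a convention, the level is B3LYP-D3(BJ)/def2-SVP in the gas phase and the energies are given in electronic energy, unless something else is named; a barrier is counted from the separated molecules. The saddle point and the minima on both sides were optimised at that level, and each other level enters as a single point on those structures.

How much does the height of this saddle point depend on the level that is named with it? Which way does each change of level go, and by how much? The sceptic asks for the shifts ahead of the heights. To begin with, going from B3LYP-D3(BJ)/def2-SVP to B3LYP/6-31G(d)//B3LYP-D3(BJ)/def2-SVP, in electronic energy in the gas phase, raises the barrier, counted from the separated molecules, by 8.6 kcal/mol. Next comes a level with a triple-zeta basis set: going from B3LYP-D3(BJ)/def2-SVP to M06-2X/def2-TZVP//B3LYP-D3(BJ)/def2-SVP, in electronic energy in the gas phase, raises the barrier, counted from the separated molecules, by 4.0 kcal/mol. For the remaining triple-zeta level, going from B3LYP-D3(BJ)/def2-SVP to ωB97X-D/def2-TZVP//B3LYP-D3(BJ)/def2-SVP, in electronic energy in the gas phase, raises the barrier, counted from the separated molecules, by 6.0 kcal/mol.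

Only now is it fair to ask how high the barrier itself stands under each name. On the calculation's own terms, with the saddle point and the minima on both sides kept as optimised at B3LYP-D3(BJ)/def2-SVP, the barrier in electronic energy above the separated molecules in the gas phase comes to 17.1 kcal/mol at B3LYP-D3(BJ)/def2-SVP, 25.7 kcal/mol at B3LYP/6-31G(d), 16.1 kcal/mol at B3LYP-D3(BJ)/6-31G(d), 21.1 kcal/mol at M06-2X/def2-TZVP and 23.2 kcal/mol at ωB97X-D/def2-TZVP.

What lies on the far side of the saddle point? For the geometry's own level the calculation finds a reaction energy in electronic energy between the separate, relaxed molecules of the two sides at B3LYP-D3(BJ)/def2-SVP in the gas phase that comes to -9.4 kcal/mol. The next single point yields a reaction energy in electronic energy between the separate, relaxed molecules of the two sides at B3LYP/6-31G(d)//B3LYP-D3(BJ)/def2-SVP in the gas phase that comes to -1.9 kcal/mol. Then the result is a reaction energy in electronic energy between the separate, relaxed molecules of the two sides at B3LYP-D3(BJ)/6-31G(d)//B3LYP-D3(BJ)/def2-SVP in the gas phase that comes to -10.9 kcal/mol. The first triple-zeta single point has a reaction energy in electronic energy between the separate, relaxed molecules of the two sides at M06-2X/def2-TZVP//B3LYP-D3(BJ)/def2-SVP in the gas phase that comes to -9.4 kcal/mol. The list closes with a reaction energy in electronic energy between the separate, relaxed molecules of the two sides at ωB97X-D/def2-TZVP//B3LYP-D3(BJ)/def2-SVP in the gas phase that comes to -10.5 kcal/mol.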